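What does it take for the phthalimide oxyl to pull a hydrogen off the methyl group of the substrate?

Begin with the drawing, which holds the whole step: `N(/c1ccccc1)=N\[N:7](c1ccccc1)[CH3:5].c12c(C([N:2](C1=O)[O:3])=O)cccc2>>[N:7](c1ccccc1)([CH2:5])/N=N/c1ccccc1.[OH:3][N:2]1C(=O)c2ccccc2C1=O`

Now read the groups around the named atoms. C5 is the carbon of the methyl group, and H5 is one of its three hydrogens. C5 sits on N7. N7 also carries a phenyl ring and a nitrogen, and that nitrogen is joined by a double bond to another nitrogen bearing a second phenyl ring. On the other partner, O3 has a single bond to N2 and is drawn as the radical centre. N2 stands between two carbonyl groups. Those carbonyl groups belong to a five-membered ring fused to a benzene ring.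

The drawing shows a hydrogen atom transfer to the phthalimide N-oxyl radical.

As drawn, H5-O3 forms and C5-H5 breaks. In the products, C5 has two hydrogens and the unpaired electron, and O3 bears the former H5. That much comes from the drawing alone, and it leaves several questions open. How long are C5-H5 and H5-O3 in the transition structure? What do the neighbouring bonds, C5-N7 and N2-O3, look like in each structure? How high is the barrier? Where does the step end?

Take the distances picture by picture, beginning with the two reactants. The computation returns C5-H5 of length 1.09 Å at the start of the path, with C5-N7 at 1.45 Å at the reactant end and an N2-O3 distance of 1.25 Å at the start of the path.

Now look at the saddle point, where H5 is shared between C5 and O3. The optimised structure has 1.22 Å for H5-O3 and 1.32 Å for C5-H5 in the transition structure. Beside these two bonds it has C5-N7 of length 1.39 Å in the transition structure and an N2-O3 distance of 1.33 Å at the transition state.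

On the other side of the step, the products have H5-O3 at 0.98 Å at the end of the path, with C5-N7 measuring 1.35 Å at the product end and an N2-O3 distance of 1.36 Å in the path's last minimum.

That leaves the two energy questions, and they need a word on the numbers behind them. The source of the geometries and energies is OrbMol v2, a neural network potential. The potential approximates ωB97M-V with def2-TZVPD. A small network taught on like steps at the potential's target DFT level corrected the electronic energies. For the energies below, the measure is gas-phase electronic energy, from the partners' complex.

How high is the climb to the transition state? The calculation gives the step a barrier that comes to 21.8 kcal/mol. Only one starting conformer and arrangement of the partners was followed.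

And where does the step end, once the former H5 is bonded to O3? The computed balance of the step is a 10.4 kcal/mol reaction energy between the path's two minima, with the products together as one complex. Zero-point energy is missing from the electronic energies, while a hydrogen moves in this step.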